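The groups on the reacting atoms can be read from the reaction as drawn, `C=[CH2:7].[H]/N=[CH:1]\[N:6](N)O>>N=[CH2:1].C=[CH:7][N:6](N)O`. This step is classed by the bonds that change in it: a carbon-hydrogen bond forms, a carbon-nitrogen bond forms, a carbon-hydrogen bond breaks and a carbon-nitrogen bond breaks; the other members are steps that start from two molecules, taken from a public data set and computed anew, that share this pattern. Membership goes by the changing bonds and by which of them share an atom, not by what else the molecules bear; the largest member has 9 non-hydrogen atoms. In ethene, `C=[CH2:7]`, C7 is one end of the carbon-carbon double bond; it bears H7 and a second hydrogen, and the other end of the double bond is a methylene end. The second molecule, `[H]/N=[CH:1]\[N:6](N)O`, is built around C1 and N6. C1 bears one hydrogen, a double bond to a nitrogen that carries a hydrogen of its own, and a single bond to N6. N6 bears an amino group and a hydroxyl group beside C1. Two bonds break, C7-H7 in ethene and N6-C1 in the second molecule, and two bonds form, C1-H7 and N6-C7. H7 passes from C7 to C1, and N6 passes from C1 to C7. At the saddle point, the reacting atoms C1, H7, C7 and N6 form a ring of four atoms. In `[CH2:1]=N`, C1 now bears the former H7 in place of N6; in `C=[CH:7][N:6](N)O`, C7 now bears N6 in place of H7. Gas phase, electronic energies, barriers from the separated molecules; the geometries come from B3LYP-D3(BJ)/def2-SVP. This step's barrier reads 85.0 kcal/mol at B3LYP/def2-SVP and 79.0 kcal/mol at B3LYP-D3(BJ)/def2-SVP, a move by -6.0 kcal/mol. For that change the class's median is -6.4 kcal/mol over 60 steps computed alike; eight of ten lie between -8.8 kcal/mol and -4.9 kcal/mol; this step lies inside that span. For a next step computed alike expect the barrier at B3LYP-D3(BJ)/def2-SVP within 2.4 kcal/mol of its barrier at B3LYP/def2-SVP plus the class's median: it held in eight of ten or more of these steps. Taken as it is, this step's barrier at B3LYP/def2-SVP misses the one at B3LYP-D3(BJ)/def2-SVP by 6.0 kcal/mol; the sum with the median, 78.6 kcal/mol, is 0.4 kcal/mol off, within the allowance. This step is itself among the 60 steps counted.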